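The forecaster could see the two drawn structures, the list of bonds that change, and the method to be used; it could see no energy, no geometry and no frequency. The reaction is `C[C:9](=O)[CH2:2]C[C:1]#[N:5]>>C[C:9](=O)[N:5]=[C:1]1C[CH2:2]1`. The reactant `C[C:9](=O)[CH2:2]C[C:1]#[N:5]` is an open chain with an acetyl group at one end and a cyano group at the other, separated by two methylene groups. The product `C[C:9](=O)[N:5]=[C:1]1C[CH2:2]1` holds a three-membered carbon ring whose carbon C1 carries an exocyclic double bond to N5, and N5 bears the acetyl group. To get from one to the other, C2-C9 breaks, C2-C1 forms and C9-N5 forms. The reacting atoms C1, C2, C9 and N5 form a ring of four atoms at the transition state.

From these structures the forecaster reasoned that the acetyl group would shift from carbon to nitrogen in one act with the ring closure. It reasoned that the cyano group would resist attack by a carbon that is only a methylene next to a carbonyl group. The forecaster argued that ordinary sigma bonds would have to be exchanged within a small cyclic array, and that this should make the barrier very high. The forecaster thought that the small ring with its exocyclic double bond would make the product the costlier side, even with the new acyl-nitrogen bond. It inferred that the transition state should therefore lie toward the product. The closing carbon-carbon bond was expected to be already fairly short there, and the breaking one was expected to be stretched considerably without being gone.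

The geometry comes before the energy. The optimised saddle point carries a single imaginary frequency of 736i cm-1, and the path has a single stage. For the ring-closing bond the calculation finds a C2-C1 distance of 1.92 Å at the transition state, to be set beside a C2-C1 distance of 1.47 Å at the product end of the path. On that length, the blind forecast of 2.00 Å for C2-C1 at the transition state came out 0.08 Å too long, which counts as a hit. The bond that gives way starts from a C2-C9 distance of 1.53 Å at the reactant end of the path and stands at a C2-C9 distance of 2.22 Å at the transition state. The forecast of 2.10 Å for C2-C9 came out 0.12 Å too short, which counts as a hit. The third bond of the array has a C9-N5 distance of 1.76 Å and a C9-N5 distance of 1.41 Å at the product end of the path.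

How far each bond has come is a question of bond orders; by bond order is meant the Wiberg bond order in the IAO basis, by charge the IAO charge, at B3LYP-D3(BJ)/def2-SVP. In these terms C2-C1 stands at 34% of its change in bond order at the transition state, C9-N5 stands at 47% of its change in bond order and C2-C9 stands at 66% of its change in bond order. Between the two bonds at C2, at the transition state, C2-C9 is further along than C2-C1. The bond of the cyano group retains a bond order of 2.24 for C1-N5 at the transition state. Across the array, the three forming and breaking bonds have made 49% of their change in bond order on average. As to where the saddle point lies along the path, the blind forecast that the transition state would be late does not hold: the transition state is central.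

The energies remain, and a convention is needed for them: what follows is electronic energy at ωB97M-V/def2-TZVP on geometries from B3LYP-D3(BJ)/def2-SVP in the gas phase wherever nothing else is named, with each barrier counted from the minimum at the reactant end of the path. The two ends of the path are separated by a reaction energy in electronic energy between the minima at the two ends of the path at ωB97M-V/def2-TZVP//B3LYP-D3(BJ)/def2-SVP in the gas phase that comes to 33.3 kcal/mol. The climb to the saddle point comes out as a 90.2 kcal/mol barrier in electronic energy above the minimum at the reactant end of the path at ωB97M-V/def2-TZVP//B3LYP-D3(BJ)/def2-SVP in the gas phase. Regarding that height, the blind forecast of 58.0 kcal/mol for the barrier in electronic energy above the minimum at the reactant end of the path at ωB97M-V/def2-TZVP//B3LYP-D3(BJ)/def2-SVP in the gas phase came out 32.2 kcal/mol too low.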